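A: In `COc1ccc([C:9]2=[CH:7][C@@:2]3(F)[C:1](=O)[O:3][C@@H:6]2[CH:11]=[CH:4]3)cc1` C2 carries the fluorine and is bonded to the carbonyl carbon C1, while C6 carries a hydrogen and is bonded to the ring oxygen O3.

B: Which bonds have to go?

A: C2-C1 and C6-O3 break, as drawn in `COc1ccc([C:9]2=[CH:7][C@@:2]3(F)[C:1](=O)[O:3][C@@H:6]2[CH:11]=[CH:4]3)cc1>>O=[C:1]=[O:3].COc1ccc(-[c:9]2[cH:6][cH:11][cH:4][c:2](F)[cH:7]2)cc1`. C1 and O3 leave as `O=C=O`. The six carbons C2, C7, C9, C6, C11 and C4 stay behind as the ring of `COc1ccc(-c2cccc(F)c2)cc1`.

B: And the group that varies?

A: It sits on C9, which carries the 4-methoxyphenyl group in this molecule and a hydrogen in `O=[C:1]1[O:3][C@@H:6]2[CH:11]=[CH:4][C@@:2]1(F)[CH:7]=[CH:9]2`. C9 is bonded to C6 and doubly bonded to C7. That places the change next to a reacting atom.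

B: What would one have said from the structures alone?

A: The forecaster reasoned that C6 would turn electron deficient as the C6-O3 bond stretched. That deficiency was thought to spread through the double bond between C7 and C9. A donor aryl group on C9 should, the forecaster argued, push electron density into this allylic system and stabilize the transition state, though that premise is probably mistaken, since C9 is the middle carbon of the allyl unit, where a donor does little to relieve the deficiency. The aryl group should also come into conjugation with the new ring as that ring flattened. The hydrogen member would offer none of this. The forecaster concluded that the 4-methoxyphenyl member would have the lower barrier, and it guessed a size for the gap.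

B: How high are the two barriers?

A: Unless something else is named, an energy here is an electronic energy at ωB97M-V/def2-TZVP on geometries from B3LYP-D3(BJ)/def2-SVP in the gas phase, and a barrier is counted from the reactant at its lowest located minimum. As to the order of the members, the blind forecast that the 4-methoxyphenyl member would have the lower barrier does not hold: the barrier in electronic energy above the reactant at its lowest located minimum at ωB97M-V/def2-TZVP//B3LYP-D3(BJ)/def2-SVP in the gas phase for the 4-methoxyphenyl member, 19.2 kcal/mol, is higher than that for the hydrogen member, 18.0 kcal/mol. In the calculation, the barrier in electronic energy above the reactant at its lowest located minimum at ωB97M-V/def2-TZVP//B3LYP-D3(BJ)/def2-SVP in the gas phase of the 4-methoxyphenyl member lies 1.2 kcal/mol above that of the hydrogen member. On the size of that gap, the blind forecast of 2.0 kcal/mol for the gap by which the 4-methoxyphenyl member would lie below the other, both barriers taken in electronic energy above the reactant at its lowest located minimum at ωB97M-V/def2-TZVP//B3LYP-D3(BJ)/def2-SVP in the gas phase, came out 3.2 kcal/mol too large.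

B: Now the transition states. Which bond do we ask about?

A: C6 is the neighbour of C9, and the bond to ask about is C6-O3, then C2-C1. The bond orders are of Wiberg's kind, in the IAO basis and the charges are IAO charges, at B3LYP-D3(BJ)/def2-SVP. C6-O3 is further along than C2-C1 at the transition state of the 4-methoxyphenyl member, and C6-O3 is further along than C2-C1 at the transition state of the hydrogen member.

B: What about the distances and the charges on the reacting atoms?

A: Set side by side, the two members are about the same in the C2-C1 distance, the C6-O3 distance, the charge on C2, the charge on C6, the charge on O3 and the charge on C1, all at the transition state.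

B: And where on the path do the two saddle points stand?

A: The transition state is early in both members.

B: Where does the step end?

A: Each step ends with the separated products, and the reaction energy in electronic energy between the separate, relaxed molecules of the two sides at ωB97M-V/def2-TZVP//B3LYP-D3(BJ)/def2-SVP in the gas phase for the 4-methoxyphenyl member, -46.8 kcal/mol, is higher than that for the hydrogen member, -48.9 kcal/mol.

B: How do the barriers stand at the level of the geometries?

A: There, the barrier in electronic energy above the reactant at its lowest located minimum at B3LYP-D3(BJ)/def2-SVP in the gas phase for the 4-methoxyphenyl member, 14.6 kcal/mol, is higher than that for the hydrogen member, 13.1 kcal/mol.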